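In `CC(=O)OC[N+:4](=[CH2:9])[CH-:3][CH:6]=[C:2](C)[CH3:8]>>CC(=O)OC[N:4]([CH3:9])/[CH:3]=[CH:6]\[C:2](C)=[CH2:8]`, the bond to be made is H8-C9 and the bond to be broken is H8-C8. The step drawn here, read from left to right, is a [1,6] shift of hydrogen from a methyl group, cis to the dipole on the far carbon of the vinyl group, to the methylene end of a vinyl azomethine ylide, giving an N-methyl-1-aminodiene.

On the left stands the ylide `[CH2:9]=[N+:4]([CH-:3][CH:6]=[C:2](C)[CH3:8])COC(C)=O`. N4 bears a formal positive charge and is double-bonded to the methylene carbon C9, while its neighbour C3 bears a formal negative charge and one hydrogen. C3 is joined to C6, a vinyl carbon with one hydrogen, and C6 is double-bonded to C2. C2 carries two methyl groups, and one of them is C8, the carbon that holds H8. The third substituent on N4 is a methylene group whose oxygen belongs to an acetate ester. On the right stands the diene `[CH2:8]=[C:2](C)/[CH:6]=[CH:3]\[N:4]([CH3:9])COC(C)=O`. H8 passes from C8 to C9, and C9 is a methyl group on a neutral N4. N4-C9 drops to a single bond. C6-C3 rises to a double bond, and C2-C6 drops to a single bond. C8-C2 rises to a double bond, which makes C8 a terminal methylene group on C2, and C2 also bears a methyl group. The C6-C3 double bond is drawn cis, with N4 and C2 on the same side.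

Electronic energies in the gas phase are used throughout; one set of geometries, optimised at B3LYP-D3(BJ)/def2-SVP, serves both levels; by reaction energy is meant the difference between the reactant and the product, each at its lowest located minimum. From B3LYP-D3(BJ)/def2-SVP to ωB97M-V/def2-TZVP this step's reaction energy goes from -26.1 kcal/mol to -32.5 kcal/mol, a shift of -6.4 kcal/mol. Over 127 counted steps of this class, the shift has a median of -4.5 kcal/mol, eight of ten from -5.7 kcal/mol to -3.3 kcal/mol; this step, one of those counted, lies under that span. On a further step of the class, take 4.5 kcal/mol off the value at B3LYP-D3(BJ)/def2-SVP, and the result estimates that step's reaction energy at ωB97M-V/def2-TZVP; 1.2 kcal/mol is the margin, as far as that span reaches from the median; the margin tells how well the one level can stand in for the other in this class, not how accurate either is. On this step: -26.1 kcal/mol less 4.5 kcal/mol gives -30.6 kcal/mol; the value computed at ωB97M-V/def2-TZVP is -32.5 kcal/mol, a gap of 1.9 kcal/mol, outside the margin; taken over unchanged, the value at B3LYP-D3(BJ)/def2-SVP would lie 6.4 kcal/mol from the one at ωB97M-V/def2-TZVP.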